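`C[N:2]=[N+:6]=[N-:5].C[C:9](C)=[CH:7]C1CCC1>>C[N:2]1[N:6]=[N:5][C:9](C)(C)[C@H:7]1C1CCC1`

`C[N:2]=[N+:6]=[N-:5].C[C:9](C)=[CH:7]C1OCCO1>>C[N:2]1[N:6]=[N:5][C:9](C)(C)[C@@H:7]1C1OCCO1`

Read from left to right, both reactions drawn here are of one class: each is a 1,3-dipolar cycloaddition of an azide to an alkene.

One thing differs between the two drawings: the group on C7, which gives the cyclobutyl member and the 1,3-dioxolan-2-yl member their names. The azide in both is methyl azide, a chain of three nitrogens with the methyl group on N2, N6 in the middle and N5 at the free end. The alkene in both has a carbon-carbon double bond between C7 and C9. C9 carries two methyl groups; C7 carries one hydrogen and the varied group. In the cyclobutyl member that group is a four-membered carbon ring, attached through one ring carbon. In the 1,3-dioxolan-2-yl member it is a five-membered ring, attached through the carbon that stands between the two ring oxygens. Either way the group sits directly on C7, an atom that gains a bond. Two bonds form in each reaction: N2-C7 and N5-C9. C7-C9 drops to a single bond, and so does N2-N6. Each product is a five-membered ring of N2, N6, N5, C9 and C7, with N6 and N5 drawn double-bonded, the methyl group on N2, two methyl groups on C9 and the varied group on C7.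

Both levels use one set of geometries, optimised at B3LYP-D3(BJ)/def2-SVP; the barriers are given in electronic energy, in the gas phase; two barriers that lie 1.0 kcal/mol or less apart count as too close to call; the two barriers have the same kind of zero: the separated molecules.

At M06-2X/def2-TZVP, the cyclobutyl member has a barrier of 23.4 kcal/mol and the 1,3-dioxolan-2-yl member one of 22.3 kcal/mol: the two lie 1.1 kcal/mol apart, and the 1,3-dioxolan-2-yl member has the lower barrier.

At ωB97M-V/def2-TZVP the calculation gives 20.7 kcal/mol for the cyclobutyl member and 19.7 kcal/mol for the 1,3-dioxolan-2-yl member: the two lie 1.0 kcal/mol apart, too close to call.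

Going from M06-2X/def2-TZVP to ωB97M-V/def2-TZVP, the barrier of the cyclobutyl member moves by -2.7 kcal/mol, that of the 1,3-dioxolan-2-yl member by -2.6 kcal/mol; taken as the 1,3-dioxolan-2-yl member's barrier less the cyclobutyl member's, the gap is -1.1 kcal/mol at M06-2X/def2-TZVP and -1.0 kcal/mol at ωB97M-V/def2-TZVP, a move of 0.1 kcal/mol.

Among 648 counted pairs that 640 reactions of the class form, a gap moves by 0.2 kcal/mol in the median where a barrier moves by 2.3 kcal/mol (sizes alone), and by 0.4 kcal/mol or less in eight pairs of ten; among the 374 pairs with a called gap at M06-2X/def2-TZVP the order is the same at ωB97M-V/def2-TZVP for 353, the other way round for none and too close to call for 21; this pair is among those counted.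

For a further pair of this class, the estimate of the gap at ωB97M-V/def2-TZVP is the gap at M06-2X/def2-TZVP, to within 0.4 kcal/mol in eight cases of ten; a barrier by itself moves by 2.3 kcal/mol in the median, at least twice as far as a gap (0.2 kcal/mol); these numbers leave aside how near either level comes to the truth.

Worked on this pair: a move of 0.1 kcal/mol, within the allowance of 0.4 kcal/mol; the pair's order, called at M06-2X/def2-TZVP, comes too close to call at ωB97M-V/def2-TZVP.

How often such an estimate holds was counted on some computed cases of the class; for further cases it may hold less often.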